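`C[C:8](C)=[C:1](C)C[CH2:4][C:2](N)=O>>C[C:8](C)([C:2](N)=O)[C:1]1(C)C[CH2:4]1` The reactant is drawn as an open chain with a tetrasubstituted alkene at one end and a primary amide at the other, joined through two methylene groups; the product is drawn with a cyclopropane ring next to a quaternary carbon that carries the amide. Two bonds form, C4-C1 and C2-C8, and one bond breaks, C4-C2.

Reactant end of the path, transition state, product end: in that order, the labelled atoms' IAO charges, at B3LYP-D3(BJ)/def2-SVP, in e: C4 -0.28, -0.34, -0.26; C2 0.44, 0.40, 0.43; C8 0.02, -0.02, 0.00; C1 -0.02, 0.22, 0.03. C1 is the alkene carbon that bears one methyl group and the methylene chain, and in the product it is the quaternary atom of the cyclopropane ring; at the transition state C1 is more positive than at the reactant end of the path, by 0.24 e, and than at the product end, by 0.19 e. Signs left aside, there is more charge on the labelled atoms at the transition state than at the reactant end of the path or at the product end.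

Again reactant end, transition state, product end of the path: the Wiberg orders (IAO basis, at B3LYP-D3(BJ)/def2-SVP) of the bonds that change: C4-C1 0.00, 0.28, 0.97; C2-C8 0.00, 0.72, 0.92; C4-C2 0.96, 0.59, 0.00; C1-C8 1.82, 1.08, 0.95. C2 is the carbonyl carbon of the amide, C8 the alkene carbon with two methyl groups, and C4 the methylene group drawn next to the carbonyl carbon in the reactant; among the bonds that form or break the one furthest along at the transition state is C2-C8, which forms, at 79% of its change in bond order; the one least far along is C4-C1, which forms, at 29%. In the mode that belongs to the single imaginary frequency of 862i cm-1 at the transition state, C4-C2 has the largest share of the stretching of the three forming and breaking bonds: 55%. The Wiberg orders of an atom's own changing bonds, summed at the reactant end of the path, then at the transition state, then at the product end: C1 (C4-C1 and C1-C8): 1.82, 1.36, 1.92, with its lowest value at the transition state. Where a labelled carbon or hydrogen atom with two or more changing bonds is more positive at the transition state than at either end of the path, the sum of these bonds' orders is lowest at the transition state, by 0.10 or more against both ends, in 84 of every 100 such atoms in the steps computed for this set as this one was, neither lowest nor highest by that much in 15, and highest in 1; C1 belongs to the 84 with the lowest sum at the transition state. For this transfer of the amide group from C4 to C8 through a ring of four reacting atoms, the calculation gives an 84.0 kcal/mol barrier in electronic energy above the minimum at the reactant end of the path at ωB97M-V/def2-TZVP//B3LYP-D3(BJ)/def2-SVP in the gas phase.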